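What has to happen to the bonds in `COc1ccccc1[C@H:4](C)[c:9]1[n:8][o:5][c:3](=O)[o:6]1>>COc1ccccc1[C@H:4](C)[N:8]=[C:9]=[O:6].O=[C:3]=[O:5]`, and what can be said about the barrier of this step?

As drawn, from left to right, this step is a loss of carbon dioxide from a dioxazolone to an isocyanate (the Lossen type).

Let us take the bonds one at a time. C4-N8 forms, and it is the one new bond between atoms that were apart in the reactant. Three bonds break: C4-C9, N8-O5 and C3-O6. C9-O6 rises to a double bond. O5-C3 rises to a double bond as well.

Now look at the reactant that carries those labels. Its ring has five atoms, and going round it you meet C9, N8, O5, C3 and O6. C9 stands between N8 and O6 and bears the side chain through C4. C3 stands between O5 and O6 and bears a carbonyl oxygen outside the ring. O5 is joined to N8, so the ring holds a nitrogen-oxygen bond. C4 lies outside the ring and is a stereocentre. It bears a hydrogen, a methyl group, a benzene ring and C9. That benzene ring carries a methoxy group on the carbon next to the one joined to C4. The hydrogen, the methyl group and the benzene ring all stay on C4 in the product.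

In the product, C4 bears N8 where it bore C9, and the stereocentre keeps its drawn arrangement. N8 now begins a chain of three atoms, N8, C9 and O6, which is the isocyanate group. The second product is carbon dioxide: its carbon is C3, and it holds O5 and the oxygen that stood outside the ring.

Both barriers are electronic energies in the gas phase, counted from the reactant at its lowest located minimum, on geometries from B3LYP-D3(BJ)/def2-SVP. +5.0 kcal/mol: by so much this step's barrier moves from B3LYP-D3(BJ)/def2-SVP, 37.3 kcal/mol, to ωB97M-V/def2-TZVP, 42.3 kcal/mol. For that change the class's median is +3.4 kcal/mol over 132 steps computed alike; eight of ten lie between +2.7 kcal/mol and +4.7 kcal/mol; this step lies over the upper end of that span. The barrier at B3LYP-D3(BJ)/def2-SVP with the class's median added came within 1.3 kcal/mol of the barrier at ωB97M-V/def2-TZVP in eight of ten or more of these steps: allow for as much on a next step of the class. For this step the sum is 40.7 kcal/mol and the barrier at ωB97M-V/def2-TZVP 42.3 kcal/mol: 1.6 kcal/mol apart, outside the allowance.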